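`C1COC([C:5]#[N+:1][S-:6])O1.CS[CH:2]=[CH2:8]`

We have two new bonds to make: C5-C8 forms and S6-C2 forms. Nothing breaks outright; C8-C2 drops to a single bond, and C5-N1 goes from the triple bond drawn in the reactant to the double bond drawn in the product. For the member with the dioxolanyl group the whole change is drawn as `C1COC([C:5]#[N+:1][S-:6])O1.CS[CH:2]=[CH2:8]>>CS[C@@H:2]1[S:6][N:1]=[C:5](C2OCCO2)[CH2:8]1`. The drawn product `CS[C@H]1CC(C2OCCO2)=NS1` carries a five-membered ring. Its ring holds one sulfur, one nitrogen and three carbons.

Now the one change. We keep the partner `C=CSC` and write two versions of the other molecule: `[S-:6][N+:1]#[C:5]C1OCCO1`, with the dioxolanyl group, and `Fc1ccccc1[C:5]#[N+:1][S-:6]`, with the fluorophenyl group. The varied group sits directly on C5, an atom that gains a bond in this step. In the dioxolanyl member the atom bonded to C5 is a carbon with two oxygens on it; in the fluorophenyl member it is a carbon of a benzene ring, with fluorine on the neighbouring ring carbon.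

What does that swap do to the barrier? What happens at C5-C8, the bond that grows from the substituted carbon itself? And what happens at S6-C2, at the other end of the ring being made?

Let us put energies on the board. For our energies, barriers are counted from the separated molecules; unless something else is named they are given in electronic energy, in the gas phase, at ωB97M-V/def2-TZVP//B3LYP-D3(BJ)/def2-SVP. Across the pair, in the calculation, going from the 2-fluorophenyl member to the 1,3-dioxolan-2-yl member lowers the barrier in electronic energy above the separated molecules at ωB97M-V/def2-TZVP//B3LYP-D3(BJ)/def2-SVP in the gas phase by 6.5 kcal/mol, from 10.8 kcal/mol to 4.3 kcal/mol. Beside those two numbers we write a second pair: the barrier in electronic energy above the separated molecules at B3LYP-D3(BJ)/def2-SVP in the gas phase for the 2-fluorophenyl member, 4.5 kcal/mol, is higher than that for the 1,3-dioxolan-2-yl member, -2.6 kcal/mol.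

Now we look at each member's transition state, one bond at a time. The group stands on C5. The bond to ask about next is C5-C8. For the yardstick of how far a bond has come, the bond orders are of Wiberg's kind, in the IAO basis, at B3LYP-D3(BJ)/def2-SVP. How long is C5-C8 in each structure, how much of the bond-order change has happened, and how evenly do the two new bonds form? The two members are about the same in the C5-C8 distance, the mean share of their change in bond order that the two forming bonds have made and the synchronicity, all at the transition state.

That leaves the other new bond. S6 sits two bonds away from C5, through N1, and C2 belongs to the partner. How long is S6-C2 at each saddle point? S6-C2 at the transition state of the 2-fluorophenyl member, 2.97 Å, is shorter than that bond at the transition state of the 1,3-dioxolan-2-yl member, 3.10 Å. Along the path, the transition state is early in both members.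

Where does the step end? The reaction energy in electronic energy between the separate, relaxed molecules of the two sides at ωB97M-V/def2-TZVP//B3LYP-D3(BJ)/def2-SVP in the gas phase for the 1,3-dioxolan-2-yl member, -58.5 kcal/mol, is lower than that for the 2-fluorophenyl member, -52.2 kcal/mol.

Does the S6-C2 distance at the transition state go along with the barrier in this pair?

In this pair the lower barrier in electronic energy above the separated molecules at ωB97M-V/def2-TZVP//B3LYP-D3(BJ)/def2-SVP in the gas phase goes with the longer S6-C2 distance at the transition state.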